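In `CC(=O)[C:8]#[N+:3][N-:4]C.CC[C:2](C)=[CH2:9]>>CC[C@:2]1(C)[N:4](C)[N:3]=[C:8](C(C)=O)[CH2:9]1`, you have two bonds to make, C8-C9 and N4-C2. As drawn, from left to right, this step is a 1,3-dipolar cycloaddition of a nitrile imine to an alkene. What are the two molecules on the left? The nitrile imine `C[N-:4][N+:3]#[C:8]C(C)=O` has a chain of three atoms to look at: C8, N3 and N4. C8 carries an acetyl group and is drawn with a triple bond to N3. N3 bears the formal positive charge, N4 bears the formal negative charge, and N4 also carries a methyl group. The alkene `[CH2:9]=[C:2](C)CC` has C9 as its methylene end, doubly bonded to C2, and C2 carries a methyl group and an ethyl group. And what do you find on the right? You have one neutral molecule, `CC[C@@:2]1(C)[CH2:9][C:8](C(C)=O)=[N:3][N:4]1C`, a ring of five atoms in the sequence C2, N4, N3, C8, C9. Which bonds are gone? None vanishes outright: C9-C2 drops to a single bond, and C8-N3, drawn triple on the left, is a double bond on the right. What has become of C2? It is now a stereocentre, bonded to N4, C9, the methyl group and the ethyl group. One set of geometries, optimised at B3LYP-D3(BJ)/def2-SVP, serves both levels; the energies are electronic, in the gas phase; reaction energies are differences between the separate, relaxed molecules of the two sides. This step's reaction energy reads -69.8 kcal/mol at B3LYP-D3(BJ)/def2-SVP and -73.6 kcal/mol at ωB97M-V/def2-TZVP; that is a shift of -3.8 kcal/mol. In this class, with 323 steps counted, the same change of level shifts the reaction energy by -5.1 kcal/mol in the median, by -6.4 kcal/mol to -2.9 kcal/mol in eight of ten; this step is among those counted and lies inside that span. On a further step of the class, the reaction energy at ωB97M-V/def2-TZVP is estimated as the one at B3LYP-D3(BJ)/def2-SVP less 5.1 kcal/mol; 2.2 kcal/mol is the margin, that span's farthest reach from its median; that margin is on the change of level alone. This step by the rule: -69.8 kcal/mol less 5.1 kcal/mol comes to -74.9 kcal/mol, where ωB97M-V/def2-TZVP gives -73.6 kcal/mol; the difference, 1.3 kcal/mol, is inside the margin.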